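`O=[C:5]([N:6]=[N+:8]=[N-:9])[C:2]1(c2ccccn2)CC1>>[N:9]#[N:8].O=[C:5]=[N:6][C:2]1(c2ccccn2)CC1`

`COC[C:2]1([C:5](=O)[N:6]=[N+:8]=[N-:9])CC1>>COC[C:2]1([N:6]=[C:5]=O)CC1.[N:8]#[N:9]`

Read from left to right, both reactions drawn here are of one class: each is a Curtius rearrangement.

The one change between the two structures is the group on C2: the 2-pyridyl member carries a pyridine ring there, joined through the ring carbon next to its nitrogen, and the methoxymethyl member carries a chain of a methylene carbon, an ether oxygen and a methyl carbon. Each starting molecule is an acyl azide built on a three-membered carbon ring. C2 is a carbon of that ring, and it bears the carbonyl carbon C5 as well as the changed group. C5 holds its oxygen and the azide chain N6, N8, N9. In both reactions C2-C5 breaks, N6-N8 breaks and C2-N6 forms, and C5-N6 rises to a double bond and N8-N9 to a triple bond. The changed group sits directly on C2, the atom that swaps C5 for N6 as its partner, and the group's own bonds stay as drawn. The products are dinitrogen, made up of N8 and N9, and an isocyanate, with N6 on the ring carbon C2 and C5 between N6 and the oxygen.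

The kind of energy and the medium stay the same throughout: electronic energy, in the gas phase; a gap is called only where it is larger than 1.0 kcal/mol; both levels use one set of geometries, optimised at B3LYP-D3(BJ)/def2-SVP; both members' barriers are counted from the reactant at its lowest located minimum.

At B3LYP-D3(BJ)/def2-SVP, the 2-pyridyl member has a barrier of 38.6 kcal/mol and the methoxymethyl member one of 41.2 kcal/mol, a gap of 2.6 kcal/mol with the 2-pyridyl member as the lower.

At B3LYP-D3(BJ)/def2-TZVP the calculation gives 32.1 kcal/mol for the 2-pyridyl member and 34.8 kcal/mol for the methoxymethyl member: the 2-pyridyl member has the lower barrier, by 2.7 kcal/mol.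

The change from B3LYP-D3(BJ)/def2-SVP to B3LYP-D3(BJ)/def2-TZVP moves the 2-pyridyl member's barrier by -6.5 kcal/mol and the methoxymethyl member's by -6.4 kcal/mol; the gap between the two, counted as the methoxymethyl member's barrier less the 2-pyridyl member's, changes from +2.6 kcal/mol to +2.7 kcal/mol, by 0.1 kcal/mol.

For the 238 pairs counted in this class, which 183 reactions make up, the same change of level moves a barrier by 5.8 kcal/mol in the median and a pair's gap by 0.2 kcal/mol, sizes without sign; eight of ten gaps move by 0.6 kcal/mol or less; of the 100 pairs with a called gap at B3LYP-D3(BJ)/def2-SVP the order is the same at B3LYP-D3(BJ)/def2-TZVP for 85, the other way round for none and too close to call for 15; this pair is among those counted.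

Turning to a further pair of the class, take the gap at B3LYP-D3(BJ)/def2-SVP as the estimate of the gap at B3LYP-D3(BJ)/def2-TZVP, usually to within 0.6 kcal/mol; a barrier by itself moves by 5.8 kcal/mol in the median, at least twice as far as a gap (0.2 kcal/mol); how true either level is lies outside these numbers.

With 0.1 kcal/mol, the move of this pair's gap lies within the allowance of 0.6 kcal/mol; the 2-pyridyl member has the lower barrier at B3LYP-D3(BJ)/def2-SVP and at B3LYP-D3(BJ)/def2-TZVP alike: the order holds.

How often such an estimate holds was counted on some computed cases of the class; for further cases it may hold less often.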